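Start with what sits at the reacting atoms in the drawing: `C[C@H:5]1[CH:1]=[C:8](c2ccccc2)[CH2:6][N:3]=[N:7]1>>C/[CH:5]=[CH:1]/[C:8](c1ccccc1)=[CH2:6].[N:3]#[N:7]`. The step drawn here, read from left to right, is a retro-Diels-Alder loss of dinitrogen from a 3,6-dihydropyridazine to a diene. The reactant is a six-membered ring, running C5, C1, C8, C6, N3, N7 and back to C5, with a nitrogen-nitrogen double bond between N3 and N7 and a carbon-carbon double bond between C1 and C8. Each nitrogen holds one ring carbon: N7 is bonded to C5, N3 to C6. C5 is the stereocentre of the ring and carries a methyl group and one hydrogen. C6 is a plain methylene with two hydrogens. C1, next to C5, has one hydrogen, and C8, next to C6, carries the phenyl group. Two bonds break, C5-N7 and C6-N3, and N3 and N7 leave as dinitrogen, with a triple bond between them. C5-C1 rises to a double bond, C8-C6 rises to a double bond, and C1-C8 drops to a single bond. The open chain left behind is a diene with C6 as its methylene end; C5 is no longer a stereocentre, and the new double bond at C5 is drawn trans, with the methyl group opposite C8. Gas phase, electronic energies, barriers from the reactant at its lowest located minimum; the geometries come from B3LYP-D3(BJ)/def2-SVP. This step's barrier reads 9.1 kcal/mol at B3LYP-D3(BJ)/def2-SVP and 7.5 kcal/mol at B3LYP-D3(BJ)/def2-TZVP, a move by -1.6 kcal/mol. Among the 337 steps of its class computed alike the median move is -1.7 kcal/mol; between -2.0 kcal/mol and -1.2 kcal/mol lie eight of ten: this step lies inside that span. In eight of ten or more of these steps the class's median, added to the barrier at B3LYP-D3(BJ)/def2-SVP, gave the barrier at B3LYP-D3(BJ)/def2-TZVP to within 0.5 kcal/mol: on a next step of the class computed alike allow for that much. Taken as it is, this step's barrier at B3LYP-D3(BJ)/def2-SVP misses the one at B3LYP-D3(BJ)/def2-TZVP by 1.6 kcal/mol; the class's median added gives a sum of 7.4 kcal/mol, 0.1 kcal/mol away: within the allowance. This step is itself among the 337 steps counted.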